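Here is the step on the board: `CO/[CH:5]=[CH:8]/[CH:9]=[CH:1]/COC/[CH:6]=[CH:7]/OC>>CO[C@@H:5]1[CH:8]=[CH:9][C@@H:1]2COC[C@H:6]2[C@@H:7]1OC`. We look at the groups first. A methoxy group sits on C5, the end of the chain of four carbons C5, C8, C9 and C1, and a second methoxy group sits on C7. C1 and C6 are linked by a methylene, an ether oxygen and a second methylene, so both reacting units belong to one molecule.

Which bonds change? C5-C7 forms and C1-C6 forms. C5-C8, C9-C1 and C7-C6 each drop to a single bond, and C8-C9 rises to a double bond. The product as drawn has a six-membered carbocycle fused to a five-membered ring that holds the ether oxygen. The step drawn here, read from left to right, is an intramolecular Diels-Alder reaction.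

How high is the climb? The forecaster reasoned that both partners would be electron-rich. It reasoned that no strong polarization would lower the barrier. The forecaster judged the enol ether a poor dienophile because its oxygen conjugation would be lost on reaction. The short tether and the methoxy group on C5 should help a little, yet the forecaster expected a raised barrier. The forecaster expected a downhill reaction because two pi bonds would become two sigma bonds. It reasoned that lost conjugation and the new fused frame would temper that release.

Now we turn to the calculation. For everything below, the level is ωB97M-V/def2-TZVP//B3LYP-D3(BJ)/def2-SVP in the gas phase and the energies are given in electronic energy, unless something else is named; a barrier is counted from the reactant at its lowest located minimum. The climb to the saddle point comes out as a barrier in electronic energy above the reactant at its lowest located minimum at ωB97M-V/def2-TZVP//B3LYP-D3(BJ)/def2-SVP in the gas phase that comes to 33.7 kcal/mol. On this barrier, the blind forecast of 29.0 kcal/mol for the barrier in electronic energy above the reactant at its lowest located minimum at ωB97M-V/def2-TZVP//B3LYP-D3(BJ)/def2-SVP in the gas phase was 4.7 kcal/mol too low.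

We keep the same structures and vary the level. With the saddle point and the minima on both sides kept as optimised at B3LYP-D3(BJ)/def2-SVP, the barrier in electronic energy above the reactant at its lowest located minimum in the gas phase comes to 29.9 kcal/mol at B3LYP-D3(BJ)/def2-SVP, 31.9 kcal/mol at B3LYP-D3(BJ)/def2-TZVP, 34.0 kcal/mol at M06-2X/def2-TZVP, 32.7 kcal/mol at ωB97X-D/def2-SVP and 33.7 kcal/mol at ωB97M-V/def2-TZVP. We take the shifts one at a time. Keeping the functional, going from B3LYP-D3(BJ)/def2-SVP to B3LYP-D3(BJ)/def2-TZVP//B3LYP-D3(BJ)/def2-SVP, in electronic energy in the gas phase, raises the barrier, counted from the reactant at its lowest located minimum, by 2.0 kcal/mol. Changing the functional alone, going from B3LYP-D3(BJ)/def2-SVP to ωB97X-D/def2-SVP//B3LYP-D3(BJ)/def2-SVP, in electronic energy in the gas phase, raises the barrier, counted from the reactant at its lowest located minimum, by 2.8 kcal/mol. Changing functional and basis set at once, going from B3LYP-D3(BJ)/def2-SVP to M06-2X/def2-TZVP//B3LYP-D3(BJ)/def2-SVP, in electronic energy in the gas phase, raises the barrier, counted from the reactant at its lowest located minimum, by 4.1 kcal/mol.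

Where does the step lead? We begin with a reaction energy of -14.4 kcal/mol in electronic energy between the minima at the two ends of the path at B3LYP-D3(BJ)/def2-SVP in the gas phase. Next comes a reaction energy of -20.6 kcal/mol in electronic energy between the minima at the two ends of the path at ωB97M-V/def2-TZVP//B3LYP-D3(BJ)/def2-SVP in the gas phase. The calculation adds a reaction energy of -27.5 kcal/mol in electronic energy between the separate, relaxed molecules of the two sides at ωB97M-V/def2-TZVP//B3LYP-D3(BJ)/def2-SVP in the gas phase. The blind forecast of -32.0 kcal/mol for the reaction energy in electronic energy between the separate, relaxed molecules of the two sides at ωB97M-V/def2-TZVP//B3LYP-D3(BJ)/def2-SVP in the gas phase was 4.5 kcal/mol too low.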